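Let us put the step on the board and read it slowly: `CC(=O)O/[CH:9]=[CH:6]\[CH:3]=[CH2:4].CN(C)C(=O)[C:5]#[CH:1]>>CC(=O)O[C@@H:9]1[CH:6]=[CH:3][CH2:4][C:5](C(=O)N(C)C)=[CH:1]1`. Start with what sits on the reacting atoms. C9 carries the acetoxy group through its oxygen, while C4, at the far end of the chain of four carbons, is a bare methylene end. C6 and C3 lie between them and each carries one hydrogen. On the alkyne, C5 carries the dimethylamide group and C1 carries a hydrogen. Now read across the arrow. C4-C5 forms, and C9-C1 forms. Those two new bonds close a six-membered ring in the drawn product, running through C9, C6, C3, C4, C5 and C1. C3-C6 rises to a double bond, while C4-C3 and C6-C9 each drop to a single bond. The triple bond C5-C1 ends as a double bond, and C9 keeps its acetoxy group.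

The step drawn here, read from left to right, is a Diels-Alder reaction with an alkyne as the dienophile. Turning an acyl group about its bond to the alkyne carbon can give more than one saddle point, and only one of them is given here, so its barrier is not shown to be the lowest; a check of eight reactions of amide, aldehyde, trifluoromethyl ketone and diester alkynes (b3lyp-d3bj with def2-svp, up to five starts each) found two to four, the two lowest about the same in height on six, close on two.

So what do we mean when we say "the barrier" of this saddle point? From which zero do we count it? How far does the number move if we keep the geometries and change the method?

We need a convention before we can talk about height: unless the sentence names something else, read every energy as electronic energy at ωB97M-V/def2-TZVP on geometries from B3LYP-D3(BJ)/def2-SVP in the gas phase and every barrier as measured from the separated molecules. For the climb from the two molecules far apart, the calculation finds a 21.1 kcal/mol barrier above the separated molecules, in electronic energy at ωB97M-V/def2-TZVP//B3LYP-D3(BJ)/def2-SVP in the gas phase.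

Now let the two partners meet, and start the count at the minimum on the reactant end of the path. The same saddle point then carries a 28.5 kcal/mol barrier above the complex of the two partners, in electronic energy at ωB97M-V/def2-TZVP//B3LYP-D3(BJ)/def2-SVP in the gas phase.

How far apart do the two zeros lie at the level that produced the geometries? Counted from the complex of the two partners the barrier in electronic energy at B3LYP-D3(BJ)/def2-SVP in the gas phase is 10.3 kcal/mol higher than counted from the separated molecules. Keep basis-set superposition in mind: with a double-zeta basis, partners that sit close use each other's basis functions, so the complex and the saddle point both come out a few kcal/mol too low relative to the separated molecules.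

Let us leave the question of the zero there and return to the separated molecules. What happens when we hold every structure still and change only the method? On the geometries optimised at B3LYP-D3(BJ)/def2-SVP, the saddle point's and those of the minima on both sides, the barrier in electronic energy above the separated molecules in the gas phase comes to 14.5 kcal/mol at B3LYP-D3(BJ)/def2-SVP, 14.0 kcal/mol at B3LYP-D3(BJ)/6-31G(d), 19.4 kcal/mol at M06-2X/6-311+G(d,p), 21.2 kcal/mol at M06-2X/def2-TZVP and 21.1 kcal/mol at ωB97M-V/def2-TZVP.

Each of these can also be set against the level of the geometries. Going from B3LYP-D3(BJ)/def2-SVP to B3LYP-D3(BJ)/6-31G(d)//B3LYP-D3(BJ)/def2-SVP, in electronic energy in the gas phase, moves the barrier, counted from the separated molecules, by 0.5 kcal/mol: the two values count as about the same. Going from B3LYP-D3(BJ)/def2-SVP to M06-2X/6-311+G(d,p)//B3LYP-D3(BJ)/def2-SVP, in electronic energy in the gas phase, raises the barrier, counted from the separated molecules, by 4.9 kcal/mol. Going from B3LYP-D3(BJ)/def2-SVP to M06-2X/def2-TZVP//B3LYP-D3(BJ)/def2-SVP, in electronic energy in the gas phase, raises the barrier, counted from the separated molecules, by 6.7 kcal/mol.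

That leaves the far side of the saddle point, where the new ring stands finished. The step ends with a -54.4 kcal/mol reaction energy between the minima at the two ends of the path, in electronic energy at B3LYP-D3(BJ)/def2-SVP in the gas phase. We also have a -57.2 kcal/mol reaction energy between the minima at the two ends of the path, in electronic energy at ωB97M-V/def2-TZVP//B3LYP-D3(BJ)/def2-SVP in the gas phase.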